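What sits on and next to the reacting atoms in `F[C:7]([CH2:2][O:6][CH:4]=[CH2:3])=[CH2:9]>>F[C:7](=[CH2:2])[CH2:9][CH2:3][CH:4]=[O:6]`? Fluorine sits on C7, which is joined to the methylene carbon C2 and by a double bond to the methylene end C9. O6 links C2 to C4, and C4 carries one hydrogen and a double bond to the methylene end C3.

The step drawn here, read from left to right, is a Claisen-type [3,3]-sigmatropic rearrangement of an allyl vinyl or allyl aryl ether, sulfide or amine.

What are the two molecules? The reactant is an ether with a vinyl group and a fluoroallyl group on O6. The product is an aldehyde with C4 as its carbonyl carbon, and its chain ends in the double bond between C7 and C2.

Which bonds change? C3-C9 forms between the two methylene ends, and O6-C2 breaks. C4-O6 rises to a double bond, and C3-C4 drops to a single bond. C2-C7 rises to a double bond, and C7-C9 drops to a single bond.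

What shape do the reacting atoms take? In the calculation, the six reacting atoms form a ring at the saddle point, and that ring is a boat.

The barriers told here are electronic energies, all at B3LYP-D3(BJ)/def2-SVP; a barrier is counted from the reactant at its lowest located minimum; a solvent model enters by single points alone, on the geometries optimised in the gas phase.

This step's barrier is 32.8 kcal/mol in the gas phase and 30.9 kcal/mol in a conductor-like polarizable continuum model of acetonitrile, and the shift is -1.9 kcal/mol.

Taking the 2,229 counted steps of the class together, eight of ten shifts lie from -2.1 kcal/mol to -0.2 kcal/mol, around a median of -1.2 kcal/mol; this step, itself counted, lies within that span.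

When a further step of the class is taken up, take 1.2 kcal/mol off its barrier in the gas phase to estimate the one in the conductor-like model of acetonitrile; the margin on that is 1.0 kcal/mol, the farthest that the span runs from its median; no error of a continuum model is in that margin, only the spread of the shift; with 1.0 kcal/mol of margin on 1.2 kcal/mol, eight cases of ten share the sign of the shift, while its size runs from -2.1 kcal/mol to -0.2 kcal/mol.

With this step's own numbers the rule reads 32.8 kcal/mol less 1.2 kcal/mol, or 31.6 kcal/mol, and the calculation in the conductor-like model of acetonitrile has 30.9 kcal/mol; the gap, 0.7 kcal/mol, lies inside the margin; had nothing been taken off, 1.9 kcal/mol would lie between the two.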